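Look at the reaction as drawn, and read the groups off it before anything else: `C1CC1[N+:9](=[CH2:6])[O-:4].CCOC(=O)C[C:2]#[CH:5]>>CCOC(=O)C[C:2]1=[CH:5][CH2:6][N:9](C2CC2)[O:4]1`. On the left-hand partner, N9 carries the cyclopropyl group and a formal positive charge. O4 is bonded to N9 and carries a formal negative charge, and C6 is a methylene end joined to N9 by a double bond. Now the other partner. C5 is the terminal alkyne carbon and keeps its hydrogen. C2 is the inner alkyne carbon, and a methylene group stands between C2 and the ester group, whose ethyl group sits at the far end of the chain.

Which atom meets which? The labels tell you: C6 meets C5, and O4 meets C2. So two bonds form, C6-C5 and O4-C2. C6-N9 drops to a single bond. C5-C2, drawn as a triple bond on the left, is drawn as a double bond on the right. And where do the groups end up? The cyclopropyl group stays on N9, and the chain with the ester group stays on C2, which now carries O4 as well. The drawn product holds a five-membered ring.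

As drawn, from left to right, this step is a 1,3-dipolar cycloaddition of a nitrone to an alkyne.

Now we turn to the calculation. Here the level is B3LYP-D3(BJ)/def2-SVP in the gas phase, energies are told in electronic energy and a barrier is measured from the complex of the two partners, save where something else is named. The bond orders are of Wiberg's kind, in the IAO basis.

Walk along the path from the reactant end, and keep your eye on C6 and C5, then on O4 and C2. Once 24% of the stretch of the path in which the bonds change lies behind, the electronic energy at B3LYP-D3(BJ)/def2-SVP in the gas phase has come to 12.7 kcal/mol above the complex of the two partners; C6-C5 measures 2.35 Å (bond order 0.18), O4-C2 measures 2.32 Å (0.14).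

Where does the transition state lie? The transition state comes at 40% of the stretch of the path in which the bonds change.

How high does it stand? The calculation finds a barrier that comes to 15.7 kcal/mol in electronic energy above the complex of the two partners at B3LYP-D3(BJ)/def2-SVP in the gas phase, and right beside it stands a barrier that comes to 19.3 kcal/mol in electronic energy above the complex of the two partners at ωB97M-V/def2-TZVP//B3LYP-D3(BJ)/def2-SVP in the gas phase.

How far have the forming bonds come at that saddle point? At the transition state the two forming bonds stand, on average, at 33% of their change in bond order; under 40% counts as early and over 60% as late, so it is early; the per cent of the stretch measures something else, the place on the way.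

Along the path the bonds change in one stage.

Now take C6-C5 and O4-C2 once more, and go on towards the product side. Once 100% of the stretch of the path in which the bonds change lies behind, the electronic energy at B3LYP-D3(BJ)/def2-SVP in the gas phase has come to 33.2 kcal/mol below the complex of the two partners; C6-C5 measures 1.54 Å (bond order 0.99), O4-C2 measures 1.45 Å (0.96). At 100% of that stretch the path is not yet at its end: the energy there lies 7.4 kcal/mol above the minimum at the product end of the path. For the step as drawn, the calculation gives a reaction energy of -40.6 kcal/mol in electronic energy between the minima at the two ends of the path at B3LYP-D3(BJ)/def2-SVP in the gas phase.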